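One group is swapped, and the rest stays. The aldehyde carries a 3,5-difluorophenyl group in one member and a dimethylcarbamoyl group in the other. I write out both reactions: `C/[CH:8]=[CH:9]/[CH:7]=[CH2:3].Fc1cc(F)cc(C[CH:6]=[O:2])c1>>C[C@H:8]1[CH:9]=[CH:7][CH2:3][C@@H:6](Cc2cc(F)cc(F)c2)[O:2]1` for the 3,5-difluorophenyl member and `C/[CH:8]=[CH:9]/[CH:7]=[CH2:3].CN(C)C(=O)C[CH:6]=[O:2]>>CN(C)C(=O)C[C@@H:6]1[CH2:3][CH:7]=[CH:9][C@H:8](C)[O:2]1` for the dimethylcarbamoyl member. The diene is the same in both, `C=C/C=C/C`.

I read the labels. C3 is the methylene end of the diene. C8 is the end that bears the methyl group. C6 is the aldehyde carbon and O2 its oxygen. Two bonds form, C3-C6 and C8-O2, and a six-membered ring closes. C6-O2 drops to a single bond. C3-C7 and C9-C8 drop to single bonds, and C7-C9 rises to a double bond.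

Now I place the swapped group. It stands on the methylene bonded to C6. Neither that methylene nor the group gains or loses a bond. C6 gains one, and the group sits one atom away from it.

What does the swap do to the barrier? What does it do to C3-C6, the bond nearest the group? What does it do to C8-O2?

I start with the barrier. What follows is electronic energy at ωB97M-V/def2-TZVP on geometries from B3LYP-D3(BJ)/def2-SVP in the gas phase, with each barrier counted from the separated molecules, wherever nothing else is named. Each member's transition state is the endo one; the exo paths are not compared here. I take the two members side by side. From the dimethylcarbamoyl member to the 3,5-difluorophenyl member the barrier in electronic energy above the separated molecules at ωB97M-V/def2-TZVP//B3LYP-D3(BJ)/def2-SVP in the gas phase goes down by 1.8 kcal/mol, from 21.5 kcal/mol to 19.7 kcal/mol.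

I turn to the transition states. Bond orders are Wiberg bond orders in the IAO basis, at B3LYP-D3(BJ)/def2-SVP. How far has C3-C6 come in each member, and how far has C8-O2 come? The two members are about the same in the mean share of their change in bond order that the two forming bonds have made, the share of its change in bond order that C3-C6 has made, the share of its change in bond order that C8-O2 has made and the synchronicity, all at the transition state.

Which of the two new bonds is further along inside each member? I take the 3,5-difluorophenyl member. At the transition state of the 3,5-difluorophenyl member, C3-C6 is further along than C8-O2. Now I take the dimethylcarbamoyl member. At the transition state of the dimethylcarbamoyl member, C8-O2 is less advanced than C3-C6.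

Where on the path do these saddle points stand? The transition state is central in both members.

Where does the step end? Each product holds the ring of O2, C6, C3, C7, C9 and C8, with C7-C9 as its double bond. The reaction energy in electronic energy between the separate, relaxed molecules of the two sides at ωB97M-V/def2-TZVP//B3LYP-D3(BJ)/def2-SVP in the gas phase for the dimethylcarbamoyl member, -29.8 kcal/mol, and that for the 3,5-difluorophenyl member, -30.5 kcal/mol, are about the same.

I take one further look at the two barriers. The barrier in electronic energy above the separated molecules at B3LYP-D3(BJ)/def2-SVP in the gas phase for the dimethylcarbamoyl member, 16.4 kcal/mol, is higher than that for the 3,5-difluorophenyl member, 13.1 kcal/mol.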